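I read a drawing before I read any number, and this one is simple: `CC[C:5]([CH:3]=[CH2:4])=[CH2:8].O=C[C:1](Br)=[CH2:6]>>CC[C:5]1=[CH:3][CH2:4][C@@:1](Br)(C=O)[CH2:6][CH2:8]1`. On one side stands `[CH2:6]=[C:1](Br)C=O`. Its C1 carries a bromine and an aldehyde group, and its C6 is a bare methylene end. On the other side stands the diene, here `[CH2:4]=[CH:3][C:5](=[CH2:8])CC`, with two methylene ends, C4 and C8, and two inner carbons, C3 and C5. C3 carries a hydrogen and nothing else of interest. C5 carries the group that changes from member to member. C5 is bonded directly to C8 and reaches C4 through C3, and the group sits on neither of the two diene carbons that take a new bond.

All seven members make the same change. Two bonds form, C4-C1 and C8-C6. At the transition state the reacting atoms form a ring of six. C3-C5 rises to a double bond. C4-C3 drops to a single bond, C5-C8 drops to a single bond and C1-C6 drops to a single bond. In the product, C5 keeps its group and sits on the ring's one double bond, and C1 keeps both the bromine and the aldehyde group.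

What tells the members apart is the group on C5, and the plainest way to sort them is by the atom that joins that group to the diene. Four join through carbon: the ethyl member drawn above, the methyl member `C=CC(=C)C`, the trifluoromethyl member `C=CC(=C)C(F)(F)F` and the cyclopropyl member `C=CC(=C)C1CC1`. Among those four, the trifluoromethyl carbon carries three fluorines, and the cyclopropyl group brings its own ring of three carbons. The methylsulfonyl member `C=CC(=C)S(C)(=O)=O` joins through sulfur, the acetoxy member `C=CC(=C)OC(C)=O` through oxygen, and the bromo member `C=CC(=C)Br` through the bromine itself.

How high is the climb for each of them, and does the atom on C5 sort the barriers? What else changes from member to member alongside the barrier?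

For the energies, barriers are counted from the separated molecules; unless something else is named they are given in electronic energy, in the gas phase, at ωB97M-V/def2-TZVP//B3LYP-D3(BJ)/def2-SVP. Each member's transition state is the exo one; the endo paths are not compared here. Begin with the ethyl and methylsulfonyl members: the barrier in electronic energy above the separated molecules at ωB97M-V/def2-TZVP//B3LYP-D3(BJ)/def2-SVP in the gas phase for the ethyl member, 15.8 kcal/mol, and that for the methylsulfonyl member, 15.2 kcal/mol, are about the same. The acetoxy member goes beside the methyl member: the barrier in electronic energy above the separated molecules at ωB97M-V/def2-TZVP//B3LYP-D3(BJ)/def2-SVP in the gas phase for the methyl member, 16.4 kcal/mol, is higher than that for the acetoxy member, 14.9 kcal/mol. Next come two groups that both join through carbon: the barrier in electronic energy above the separated molecules at ωB97M-V/def2-TZVP//B3LYP-D3(BJ)/def2-SVP in the gas phase for the cyclopropyl member, 14.2 kcal/mol, is lower than that for the trifluoromethyl member, 16.1 kcal/mol. That leaves a barrier of 16.4 kcal/mol in electronic energy above the separated molecules at ωB97M-V/def2-TZVP//B3LYP-D3(BJ)/def2-SVP in the gas phase for the bromo member. Across the seven members the calculation gives a range of 2.2 kcal/mol between the lowest and the highest value of the barrier in electronic energy above the separated molecules at ωB97M-V/def2-TZVP//B3LYP-D3(BJ)/def2-SVP in the gas phase in the series.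

Now to the structures at the top of the climb. For what comes next, bond orders are Wiberg bond orders in the IAO basis and charges are IAO charges, at B3LYP-D3(BJ)/def2-SVP. The transition state is early in all seven members. Take the cyclopropyl and trifluoromethyl members again, the pair with two carbon-joined groups of very different make-up. The two forming bonds have made 32% of their change in bond order on average at the transition state of the cyclopropyl member, and the two forming bonds have made 33% of their change in bond order on average at the transition state of the trifluoromethyl member. Which of the two new bonds has come further? At the transition state of the cyclopropyl member, C4-C1 is less advanced than C8-C6, and at the transition state of the trifluoromethyl member, C8-C6 is further along than C4-C1. How evenly do the bonds change in this pair? The calculation has a synchronicity of 0.46 at the transition state of the cyclopropyl member next to a synchronicity of 0.56 at the transition state of the trifluoromethyl member.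

The atom that carries the group is C5. What charge does it have in the starting diene? Here the values run through all seven members, beginning with a charge of 0.02 e on C5 at the reactant end of the path for the ethyl member, a charge of -0.21 e on C5 at the reactant end of the path for the methylsulfonyl member and a charge of 0.20 e on C5 at the reactant end of the path for the acetoxy member. Next stand a charge of 0.03 e on C5 at the reactant end of the path for the methyl member and a charge of -0.05 e on C5 at the reactant end of the path for the trifluoromethyl member. The last two are a charge of 0.02 e on C5 at the reactant end of the path for the cyclopropyl member and a charge of -0.03 e on C5 at the reactant end of the path for the bromo member. Across the series the barrier in electronic energy above the separated molecules at ωB97M-V/def2-TZVP//B3LYP-D3(BJ)/def2-SVP in the gas phase shows no usable straight-line relation with the charge on C5 at the reactant end of the path.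

One more quantity remains, the length of the forming bond C4-C1, which joins a methylene end of the diene to the carbon that bears the bromine. In rising order of the length of C4-C1 at the transition state: the trifluoromethyl member, 2.69 Å, and the methylsulfonyl member, 2.70 Å, and the ethyl member, 2.72 Å, and the methyl member, 2.72 Å, about the same; the bromo member, 2.77 Å, and the cyclopropyl member, 2.78 Å, and the acetoxy member, 2.79 Å, about the same. Does that distance go along with the barrier here?

Among the seven members, in five of the six pairs that differ in both, the lower barrier in electronic energy above the separated molecules at ωB97M-V/def2-TZVP//B3LYP-D3(BJ)/def2-SVP in the gas phase goes with the longer C4-C1 distance at the transition state, in the other one with the shorter; in three further pairs the barrier differs though that distance does not.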